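Start with what sits on the reacting atoms. In `COC(=O)[C:7](C#N)=[N+:9]=[N-:1]` the carbon C7 carries an ester group and a cyano group and is doubly bonded to N9, the middle nitrogen of the diazo unit, which has the formal plus charge; the terminal nitrogen N1 has the formal minus charge. In `CC[C:5](C)=[S:3]` the thiocarbonyl carbon C5 carries a methyl group and an ethyl group and is doubly bonded to S3. Neither reacting carbon has a hydrogen on it. The product as drawn is `CC[C@:5]1(C)[N:1]=[N:9][C@@:7](C#N)(C(=O)OC)[S:3]1`.

As drawn, from left to right, this step is a 1,3-dipolar cycloaddition of a diazo compound to a thiocarbonyl group.

Note the pairing of the ends: the diazo carbon C7 pairs with sulfur S3, and the terminal nitrogen N1 pairs with the thiocarbonyl carbon C5. Two bonds form: C7-S3 and N1-C5. C7-N9 drops to a single bond, and S3-C5 drops to a single bond. N9-N1 is drawn as a double bond on both sides of the arrow, and the formal charges on N9 and N1 are gone in the drawn product. All atoms of both molecules end up in the one product. At the saddle point the reacting atoms form a ring of five atoms, and the ester carbonyl group is s-cis to the reacting C7-N9 double bond.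

The product holds a new five-membered ring, running C5, N1, N9, C7, S3. C5 now bears the methyl group, the ethyl group, N1 and S3; C7 now bears the ester group, the cyano group, N9 and S3. Both carbons are drawn with a defined configuration.

Barriers from the separated molecules, in electronic energy, in the gas phase, on geometries optimised at B3LYP-D3(BJ)/def2-SVP. The barrier of this step: 17.1 kcal/mol at B3LYP/def2-SVP; 7.8 kcal/mol at B3LYP-D3(BJ)/def2-SVP; the move, -9.3 kcal/mol. The 34 steps of its class computed alike show -8.3 kcal/mol in the median for that change, eight of ten between -9.2 kcal/mol and -6.5 kcal/mol: this step lies under the lower end of that span. In eight of ten or more of these steps the class's median, added to the barrier at B3LYP/def2-SVP, gave the barrier at B3LYP-D3(BJ)/def2-SVP to within 1.8 kcal/mol: on a next step of the class computed alike allow for that much. On this step itself 17.1 kcal/mol with the median added gives 8.8 kcal/mol, 1.0 kcal/mol from the 7.8 kcal/mol at B3LYP-D3(BJ)/def2-SVP: within that allowance; that allowance is the span's longer side: a step can lie beyond the nearer end of the span and within the allowance; taken as it is, the barrier at B3LYP/def2-SVP misses that at B3LYP-D3(BJ)/def2-SVP by 9.3 kcal/mol; this step is one of the 34 steps counted.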